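Here is today's reaction, so look at it closely: `C[C:8](C)=[N+:4]=[N-:3].C[C:7]#[C:9]CO>>C[C:8]1(C)[N:4]=[N:3][C:7](C)=[C:9]1CO`

Which bonds have to be made, and which broken? Two new bonds are made: C8-C9 and N3-C7. Nothing on the drawing breaks outright. C8-N4 drops to a single bond. C9-C7 is drawn as a triple bond on the left and as a double bond on the right. What do you end up with? C8, N4, N3, C7 and C9 make a five-membered ring. C8 carries its two methyl groups, C7 its methyl group and C9 the hydroxymethyl group. The step drawn here, read from left to right, is a 1,3-dipolar cycloaddition of a diazo compound to an alkyne.

At the saddle point the reacting atoms form a ring of five atoms. That saddle point and the minima on both sides were optimised at B3LYP-D3(BJ)/def2-SVP in gas phase, and every other level you meet today is a single point on those geometries. The level is B3LYP-D3(BJ)/def2-SVP in the gas phase, the energies are given in electronic energy and a barrier is counted from the separated molecules, unless something else is named.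

So two questions are open. How high is this barrier? And how far does the number shift when you keep the geometries and change the level?

Begin with the two levels that keep the functional of the optimisation and change the basis set. For a start, going from B3LYP-D3(BJ)/def2-SVP to B3LYP-D3(BJ)/6-31G(d)//B3LYP-D3(BJ)/def2-SVP, in electronic energy in the gas phase, lowers the barrier, counted from the separated molecules, by 1.4 kcal/mol. Next, going from B3LYP-D3(BJ)/def2-SVP to B3LYP-D3(BJ)/def2-TZVP//B3LYP-D3(BJ)/def2-SVP, in electronic energy in the gas phase, raises the barrier, counted from the separated molecules, by 2.0 kcal/mol.

Now you change the functional as well, and you have three basis sets to go through. Take them in turn: going from B3LYP-D3(BJ)/def2-SVP to M06-2X/6-311+G(d,p)//B3LYP-D3(BJ)/def2-SVP, in electronic energy in the gas phase, raises the barrier, counted from the separated molecules, by 2.2 kcal/mol. Then, going from B3LYP-D3(BJ)/def2-SVP to M06-2X/6-31G(d)//B3LYP-D3(BJ)/def2-SVP, in electronic energy in the gas phase, raises the barrier, counted from the separated molecules, by 1.6 kcal/mol. Finally, going from B3LYP-D3(BJ)/def2-SVP to M06-2X/def2-TZVP//B3LYP-D3(BJ)/def2-SVP, in electronic energy in the gas phase, raises the barrier, counted from the separated molecules, by 4.6 kcal/mol.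

Where do the barriers themselves stand, in that same order of levels? With the saddle point and the minima on both sides kept as optimised at B3LYP-D3(BJ)/def2-SVP, the barrier in electronic energy above the separated molecules in the gas phase comes to 10.8 kcal/mol at B3LYP-D3(BJ)/def2-SVP, 9.4 kcal/mol at B3LYP-D3(BJ)/6-31G(d), 12.8 kcal/mol at B3LYP-D3(BJ)/def2-TZVP, 13.0 kcal/mol at M06-2X/6-311+G(d,p), 12.4 kcal/mol at M06-2X/6-31G(d) and 15.4 kcal/mol at M06-2X/def2-TZVP.

What about the two ends of the step, the separated molecules on the left and the ring on the right? At the level of the optimisation, you have a reaction energy of -57.3 kcal/mol in electronic energy between the separate, relaxed molecules of the two sides at B3LYP-D3(BJ)/def2-SVP in the gas phase. The two single points with the same functional give a reaction energy of -60.2 kcal/mol in electronic energy between the separate, relaxed molecules of the two sides at B3LYP-D3(BJ)/6-31G(d)//B3LYP-D3(BJ)/def2-SVP in the gas phase and a reaction energy of -51.6 kcal/mol in electronic energy between the separate, relaxed molecules of the two sides at B3LYP-D3(BJ)/def2-TZVP//B3LYP-D3(BJ)/def2-SVP in the gas phase. The remaining three come in the order you know. You start with a reaction energy of -58.4 kcal/mol in electronic energy between the separate, relaxed molecules of the two sides at M06-2X/6-311+G(d,p)//B3LYP-D3(BJ)/def2-SVP in the gas phase. Then you read a reaction energy of -62.8 kcal/mol in electronic energy between the separate, relaxed molecules of the two sides at M06-2X/6-31G(d)//B3LYP-D3(BJ)/def2-SVP in the gas phase and, closing the list, a reaction energy of -55.1 kcal/mol in electronic energy between the separate, relaxed molecules of the two sides at M06-2X/def2-TZVP//B3LYP-D3(BJ)/def2-SVP in the gas phase.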